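`CC(C)(c1cccc(Cl)c1)[S@@H+:2][SiH2-:8]>>CC(C)(c1cccc(Cl)c1)[S:2][SiH3:8]`

`CC(C)CC(C)(C)[S@H+:2][SiH2-:8]>>CC(C)CC(C)(C)[S:2][SiH3:8]`

Each of the two reactions drawn here, read from left to right, is a shift of a hydrogen from sulfur to silicon in the Lewis adduct of a silylene with a single thiol molecule, the second half of the insertion into the S-H bond, computed in the gas phase.

The single change between the two structures lies in one group: the 3-chlorophenyl member carries a 3-chlorophenyl ring where the isobutyl member carries an isobutyl chain. That group stands on the carbon bonded to S2, a carbon that also bears two methyl groups. The group is one carbon removed from S2, and none of its atoms belongs to a bond that forms or breaks. In the 3-chlorophenyl member a ring carbon is bonded directly to that carbon, with the chlorine at the meta position of the ring; in the isobutyl member a methylene links it to the branched end of the chain. Each reactant is an adduct in which S2 bears H2, the substituted carbon and Si8 and has a positive formal charge, while Si8 bears two hydrogens and has a negative formal charge. The same bonds change in both reactions: the Si8-H2 bond forms and the S2-H2 bond breaks. S2 and Si8 are joined on both sides of the arrow. Each product is a neutral molecule with no formal charge on S2 or Si8: S2 is bonded to the substituted carbon and to Si8, and Si8 carries three hydrogens, the former H2 among them.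

No lower barrier is named where the two lie within 1.0 kcal/mol; the two barriers have the same kind of zero: the reactant at its lowest located minimum; one set of geometries, from B3LYP-D3(BJ)/def2-SVP, serves both kinds of energy, and the harmonic frequencies come from there too; the level and the medium stay the same throughout: B3LYP-D3(BJ)/def2-SVP, in the gas phase; to get the zero-point-corrected energy, the harmonic vibrations' zero-point energy is added to the electronic energy.

For the 3-chlorophenyl member the barrier in electronic energy is 17.5 kcal/mol, for the isobutyl member it is 18.6 kcal/mol; between the two lies a gap of 1.1 kcal/mol, the 3-chlorophenyl member being the lower.

The 3-chlorophenyl member comes to a barrier of 15.3 kcal/mol in the zero-point-corrected energy, the isobutyl member to one of 16.2 kcal/mol; at 0.9 kcal/mol apart the two are too close to call.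

The barriers move by -2.2 kcal/mol for the 3-chlorophenyl member and by -2.4 kcal/mol for the isobutyl member between electronic energy and the zero-point-corrected energy: the gap (the isobutyl member's barrier less the 3-chlorophenyl member's) goes from +1.1 kcal/mol to +0.9 kcal/mol and so moves by 0.2 kcal/mol.

With 123 pairs of 117 reactions of this class counted, a barrier's move has a median size of 2.3 kcal/mol, a gap's move one of 0.1 kcal/mol, and eight of ten gaps move by no more than 0.2 kcal/mol; where the gap is called in electronic energy, in 50 pairs, the order holds in the zero-point-corrected energy in 49, turns in none and is too close to call in 1; this pair is among those counted.

Where a further pair of the class comes in, what the gap is in electronic energy serves as the estimate in the zero-point-corrected energy, and eight of ten stay within 0.2 kcal/mol of that; against a gap's 0.1 kcal/mol, a barrier's own median move is 2.3 kcal/mol: twice as much or more; how true the harmonic treatment is lies outside these numbers.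

Worked on this pair: a move of 0.2 kcal/mol, within the allowance of 0.2 kcal/mol; the pair's order, called in electronic energy, comes too close to call in the zero-point-corrected energy.

How often such an estimate holds was counted on some computed cases of the class; for further cases it may hold less often.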